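Notes to self, the step to work through: `CC[C@@H:1]([CH2:7]c1ccco1)[O:5][C:8](SC)=[S:2]>>CC/[CH:1]=[CH:7]\c1ccco1.CS[C:8](=[O:5])[SH:2]`.

On seeing these structures, the forecaster pictured one closed loop of electrons: S2 would reach back over the molecule and take H7 from C7, and C1-O5 would stretch and break.

Reading the drawing myself: C1 carries the ethyl group and O5, and C7, bonded to C1, carries H7 and the furan ring. O5 is joined to C8, and C8 holds S2 as a double-bonded sulfur plus a sulfur bearing a methyl group. H7-S2 forms, while H7-C7 and C1-O5 break. C7-C1 rises to a double bond, which gives the furyl alkene on the right. In the other fragment, O5-C8 rises to a double bond and C8-S2 drops to a single bond, with the former H7 now sitting on S2.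

The forecaster reasoned that the furan ring on C7 should weaken H7-C7. It expected the new double bond to gain conjugation with that ring, and it thought this would ease the step. Against that, the forecaster argued that the cis alkene would press the ethyl and furyl groups onto one side of the cyclic arrangement. The forecaster judged that C1-O5 would have to be partly broken at the top of the climb, and that this would offset part of the ring's help. For the transfer, the forecaster assumed a roughly thermoneutral hand-over at the hydrogen, with sulfur as a large, soft acceptor. It expected H7 near the middle of its path, with H7-C7 stretched and H7-S2 still short of a finished bond. The forecaster reasoned that a partly broken C1-O5 and a partly formed alkene would make the transition state central.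

As drawn, from left to right, this step is a Chugaev elimination.

Now the calculation, geometry first. The path has a single stage. The saddle point has a single imaginary frequency of 477i cm-1, and there the reacting atoms form a ring of six atoms. H7-S2 makes up 50% of the stretching of the three forming and breaking bonds in the imaginary mode, H7-C7 makes up 37% of the stretching of the three forming and breaking bonds in the imaginary mode, and C1-O5 makes up 13% of the stretching of the three forming and breaking bonds in the imaginary mode.

Take the carbon side of the hydrogen: the optimised structures have an H7-C7 distance of 1.10 Å at the reactant end of the path and an H7-C7 distance of 1.26 Å at the transition state. The forecast of 1.40 Å for H7-C7 is 0.14 Å longer than the calculated value.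

On the sulfur side, the saddle point has an H7-S2 distance of 1.79 Å. The forecast of 1.60 Å for H7-S2 is 0.19 Å shorter than the calculated value. For scale, there is also an H7-S2 distance of 1.35 Å at the product end of the path.

Then the carbon-oxygen bond on C1, with a C1-O5 distance of 1.45 Å at the reactant end of the path and a C1-O5 distance of 2.14 Å at the transition state.

Bond orders next: the charges are IAO charges and the bond orders are of Wiberg's kind, in the IAO basis, at B3LYP-D3(BJ)/def2-SVP. The saddle point carries H7-C7 with a bond order of 0.56 at the transition state, H7-S2 with a bond order of 0.33 and C1-O5 with a bond order of 0.26. Around the rest of the ring the calculation has C7-C1 with a bond order of 1.29, O5-C8 with a bond order of 1.53 and C8-S2 with a bond order of 1.28.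

How far has each bond come? C1-O5 has made 71% of its change in bond order, while H7-C7 has made 40% of its change in bond order. H7-S2 has made 34% of its change in bond order, and the three forming and breaking bonds have made 48% of their change in bond order on average. The blind forecast that the transition state would be central holds: the saddle point is central.

Inside that, C1-O5 is further along than H7-S2 at the transition state, and C1-O5 is further along than H7-C7 at the transition state. Along the path C1-O5 changes before H7-S2, and along the path H7-C7 lags behind C1-O5. The calculation also has a synchronicity of 0.77 at the transition state.

One charge worth writing down, for the oxygen that ends up on C8 alone: the calculation sets -0.30 e on O5 at the reactant end of the path against -0.44 e on O5 at the transition state.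

Now the energies. The setting, unless another is named: electronic energy, ωB97M-V/def2-TZVP//B3LYP-D3(BJ)/def2-SVP, the gas phase, with a barrier measured from the reactant at its lowest located minimum.

Over the step as a whole, the calculation arrives at a reaction energy that comes to 14.3 kcal/mol in electronic energy between the separate, relaxed molecules of the two sides at ωB97M-V/def2-TZVP//B3LYP-D3(BJ)/def2-SVP in the gas phase.

For the climb itself, on the geometries optimised at B3LYP-D3(BJ)/def2-SVP, the saddle point's and those of the minima on both sides, the barrier in electronic energy above the reactant at its lowest located minimum in the gas phase comes to 37.5 kcal/mol at B3LYP-D3(BJ)/def2-SVP, 38.3 kcal/mol at B3LYP/6-31G(d), 38.9 kcal/mol at B3LYP-D3(BJ)/6-31G(d), 42.1 kcal/mol at ωB97X-D/6-311+G(d,p) and 43.9 kcal/mol at ωB97M-V/def2-TZVP. The blind forecast of 33.0 kcal/mol for the barrier in electronic energy above the reactant at its lowest located minimum at ωB97M-V/def2-TZVP//B3LYP-D3(BJ)/def2-SVP in the gas phase lies 10.9 kcal/mol under the calculated value.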